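How far does the barrier of this step differ from one level of theory to another?

Let us begin with the ring of atoms in which the bonds change. At the saddle point of `C/[N:1]=[N+:4](\C)[N-:8]c1ccc(F)cc1.FC(F)(F)[C:7]#[CH:5]>>C[N:1]1[N:4](C)[N:8](c2ccc(F)cc2)[C:7](C(F)(F)F)=[CH:5]1`, the reacting atoms form a ring of five atoms: N1, N4, N8, C7 and C5.

Read the left side atom by atom. The chain of three nitrogens runs N1, N4, N8. N1 and N4 each carry a methyl group, N4 bears the formal plus charge, and N8 bears the formal minus charge and the fluorophenyl ring. In the second molecule, C5 carries the hydrogen and C7 the trifluoromethyl group, and the two are joined by a triple bond. On the right side, the two ends of the nitrogen chain are tied to the two alkyne carbons. Two bonds form, N1-C5 and N8-C7. N1-N4 drops to a single bond, and C5-C7 drops to a double bond. The step drawn here, read from left to right, is a 1,3-dipolar cycloaddition of an azimine to an alkyne.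

Now to your question. The saddle point and the minima on both sides were optimised at B3LYP-D3(BJ)/def2-SVP, and that is the geometry's own level. Every other level named below is a single point on those geometries. What does going from the geometry's own level to each of the others do to the barrier? In which direction does each shift run, and by how much? The level is B3LYP-D3(BJ)/def2-SVP in the gas phase and the energies are given in electronic energy, unless something else is named; a barrier is counted from the separated molecules.

Begin with the level that differs from the geometry's own in its basis set alone. Set against B3LYP-D3(BJ)/def2-SVP, B3LYP-D3(BJ)/def2-TZVP//B3LYP-D3(BJ)/def2-SVP raises the barrier, counted from the separated molecules, by 5.2 kcal/mol, both in electronic energy in the gas phase. The next level differs in both its functional and its basis set. Set against B3LYP-D3(BJ)/def2-SVP, ωB97M-V/def2-TZVP//B3LYP-D3(BJ)/def2-SVP raises the barrier, counted from the separated molecules, by 4.8 kcal/mol, both in electronic energy in the gas phase.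

What height does each level give the barrier itself, for this azimine and this alkyne? Taking the geometry's own level first and then the others, the barrier in electronic energy above the separated molecules in the gas phase, always with the saddle point and the minima on both sides as optimised at B3LYP-D3(BJ)/def2-SVP, comes to 3.3 kcal/mol at B3LYP-D3(BJ)/def2-SVP, 8.4 kcal/mol at B3LYP-D3(BJ)/def2-TZVP, 2.2 kcal/mol at PBE0-D3(BJ)/def2-SVP and 8.0 kcal/mol at ωB97M-V/def2-TZVP.

What of the two ends of the step, the reactants and the ring product? The step has a reaction energy of -71.0 kcal/mol in electronic energy between the separate, relaxed molecules of the two sides at B3LYP-D3(BJ)/def2-SVP in the gas phase. Going on to the second level, the same step has a reaction energy of -60.0 kcal/mol in electronic energy between the separate, relaxed molecules of the two sides at B3LYP-D3(BJ)/def2-TZVP//B3LYP-D3(BJ)/def2-SVP in the gas phase. Next comes a reaction energy of -79.0 kcal/mol in electronic energy between the separate, relaxed molecules of the two sides at PBE0-D3(BJ)/def2-SVP//B3LYP-D3(BJ)/def2-SVP in the gas phase. The last of the four levels brings a reaction energy of -69.9 kcal/mol in electronic energy between the separate, relaxed molecules of the two sides at ωB97M-V/def2-TZVP//B3LYP-D3(BJ)/def2-SVP in the gas phase.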